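`C[C@@:3]1(c2cccnc2)[CH2:1][C:5](=O)[O:9]1`

The forecaster reasoned that the four-membered ring should open in a single cycloreversion, with C1-C5 and C3-O9 breaking at once. That event would shed carbon dioxide, with C5-O9 rising to a double bond, and should leave an alkene between C1 and C3. As drawn, the reactant `C[C@@:3]1(c2cccnc2)[CH2:1][C:5](=O)[O:9]1` gives the alkene `C=C(C)c1cccnc1` and carbon dioxide `O=C=O`.

Which of the two breaking bonds should be further along? C3 carries a methyl group and a pyridyl ring, while C1 is a methylene carbon. The forecaster reasoned that both groups on C3 would stabilise positive charge there as C3-O9 stretched. The forecaster expected C3-O9 to be clearly the more advanced bond at the transition state. The forecaster expected C1-C5 to be only moderately stretched. The forecaster guessed a length for each of the two bonds.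

Where on the path should the transition state stand? Carbon dioxide and a conjugated alkene should be very stable products, so the reaction should be strongly exothermic. The forecaster concluded that the transition state would be early.

And how high should the climb be? The forecaster reasoned that the groups on C3 would bring the barrier under that of a ring without them. The forecaster guessed a figure for it in kilocalories per mole.

What length does C1-C5 reach in the calculation? The path opens with C1-C5 at 1.52 Å at the reactant end of the path and reaches C1-C5 at 1.70 Å at the transition state. The forecast of 1.90 Å for C1-C5 is 0.20 Å longer than the calculated value.

What of C3-O9? Here the calculation has C3-O9 at 1.48 Å at the reactant end of the path and C3-O9 at 2.27 Å at the transition state. The forecast of 2.15 Å for C3-O9 is 0.12 Å shorter than the calculated value and counts as a hit.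

The next question concerns the bonding itself, and for this the charges are IAO charges and the bond orders are of Wiberg's kind, in the IAO basis, at B3LYP-D3(BJ)/def2-SVP. The two breaking bonds stand at a C1-C5 bond order of 0.66 at the transition state and a C3-O9 bond order of 0.14. Beside these stand a C1-C3 bond order of 1.18 and an O9-C5 bond order of 1.49. On O9 the calculation has -0.38 e on O9 at the reactant end of the path, then -0.54 e on O9 at the transition state. On C5 it has 0.53 e on C5 at the reactant end of the path, then 0.55 e on C5 at the transition state. C1-C5 stands at 31% of its change in bond order, and C3-O9 stands at 84% of its change in bond order. The two breaking bonds have made 57% of their change in bond order on average. Concerning the position of the transition state, the blind forecast that the transition state would be early does not hold: the transition state is central.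

What remains is the energy. The level is ωB97M-V/def2-TZVP//B3LYP-D3(BJ)/def2-SVP in the gas phase and the energies are given in electronic energy, unless something else is named; a barrier is counted from the minimum at the reactant end of the path. For the whole fragmentation the calculation has a reaction energy of -11.2 kcal/mol in electronic energy between the minima at the two ends of the path at ωB97M-V/def2-TZVP//B3LYP-D3(BJ)/def2-SVP in the gas phase. Opening the ring costs a barrier in electronic energy above the minimum at the reactant end of the path at ωB97M-V/def2-TZVP//B3LYP-D3(BJ)/def2-SVP in the gas phase that comes to 37.5 kcal/mol. The blind forecast of 33.0 kcal/mol for the barrier in electronic energy above the minimum at the reactant end of the path at ωB97M-V/def2-TZVP//B3LYP-D3(BJ)/def2-SVP in the gas phase lies 4.5 kcal/mol under the calculated value.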